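`C[C:8](N)=[O:9].C[C:4](O)=[C:6](C)C`

The bonds that have to be made and altered lie among four labelled atoms, C4, C6, C8 and O9, in the reaction `C[C:8](N)=[O:9].C[C:4](O)=[C:6](C)C>>C[C:8]1(N)[O:9][C:6](C)(C)[C:4]1(C)O`. The steps of one class all share one pattern of changing bonds between the same elements; in this step a carbon-carbon bond forms, a carbon-oxygen bond forms, a carbon-carbon double bond becomes a single bond and a carbon-oxygen double bond becomes a single bond; the members are steps that start from two molecules, taken from a public data set and computed anew. Of a structure only the changing bonds, and which of them have an atom in common, decide on membership; 10 non-hydrogen atoms is the largest member's size. One molecule, `C[C:8](N)=[O:9]`, is acetamide: C8 is the carbonyl carbon, O9 is its oxygen, and C8 also carries a methyl group and an amino group. The other, `C[C:6](C)=[C:4](C)O`, is an enol: C4 carries a hydroxyl group and a methyl group, C6 carries two methyl groups, and neither end of the C4-C6 double bond carries a hydrogen atom. The step joins the two molecules at two sites. C4-C8 forms, linking the hydroxyl-bearing end of the enol to the carbonyl carbon of the amide. C6-O9 forms, linking the end of the enol with the two methyl groups to the carbonyl oxygen. C4-C6 drops to a single bond, and C8-O9 drops to a single bond. At the saddle point, the reacting atoms form a ring of four atoms. New in the product, `C[C:6]1(C)[O:9][C:8](C)(N)[C:4]1(C)O`, is a four-membered oxetane ring: C8 now bears the amino group, a methyl group, O9 and C4; C4 bears the hydroxyl group, a methyl group, C6 and C8; C6 bears two methyl groups, C4 and O9; and O9 is an ether oxygen between C6 and C8. Both barriers are electronic energies in the gas phase, counted from the separated molecules, on geometries from B3LYP-D3(BJ)/def2-SVP. The barrier of this step: 54.4 kcal/mol at B3LYP-D3(BJ)/def2-SVP; 56.4 kcal/mol at ωB97M-V/def2-TZVP; the move, +2.0 kcal/mol. Its class, 193 steps computed alike, has a median of +1.0 kcal/mol for that change, with eight of ten from -0.5 kcal/mol to +3.1 kcal/mol: this step lies inside that span. The class's median move, +1.0 kcal/mol, is smaller than the allowance, so it is the allowance that counts; for a next step of this class computed alike, add the class's median to its barrier at B3LYP-D3(BJ)/def2-SVP and allow 2.1 kcal/mol either way for the barrier at ωB97M-V/def2-TZVP: the sum lay that near in eight of ten or more of the steps counted. Left as it stands, this step's 54.4 kcal/mol at B3LYP-D3(BJ)/def2-SVP lies 2.0 kcal/mol from its barrier at ωB97M-V/def2-TZVP; the class's median added gives a sum of 55.4 kcal/mol, 1.0 kcal/mol away: within the allowance. The 193 steps counted include this step.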